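`C#C/[C:6](=[N:9]/[CH3:8])[N:7](C)C`

The reactant is an amidine. Its carbon C6 carries an ethynyl group, a single bond to the dimethylamino nitrogen N7 and a double bond to N9, and N9 in turn carries the methyl carbon C8. The reaction as drawn is `C#C/[C:6](=[N:9]/[CH3:8])[N:7](C)C>>C#C[C:6]#[N:9].C[N:7](C)[CH3:8]`. The steps of one class all share one pattern of changing bonds between the same elements; in this step a carbon-nitrogen bond forms, two carbon-nitrogen bonds break and a carbon-nitrogen double bond becomes a triple bond; the members are steps that start from one molecule, taken from a public data set and computed anew. Of a structure only the changing bonds, and which of them have an atom in common, decide on membership; 9 non-hydrogen atoms is the largest member's size. C8 bears three hydrogens and has N9 as its one non-hydrogen neighbour. N7 has three neighbours in the reactant, C6 and two methyl carbons, and N9 has two, C6 and C8. No hydrogen sits on C6, N7 or N9. C8-N7 forms and C8-N9 breaks, so the methyl carbon C8 changes its nitrogen partner from N9 to N7. N7-C6 breaks in the same step, which parts the one molecule into two. C6-N9 rises to a triple bond. At the saddle point, the reacting atoms C6, N7, C8 and N9 form a ring of four atoms. New in the products are the cyano group of cyanoacetylene, where C6 bears the ethynyl group and N9 is terminal, and the third methyl group on N7 in trimethylamine. B3LYP-D3(BJ)/def2-SVP, gas phase, for energies, geometries and harmonic frequencies alike; in this class one molecule passes through the saddle point, and both barriers count from the minimum at the reactant end of the path. Vibrations keep half a quantum each even at absolute zero: the zero-point energy; its change on the way to the saddle point goes into the barrier. This step has an electronic barrier of 80.6 kcal/mol; with zero-point energy it stands at 77.9 kcal/mol: a correction of -2.7 kcal/mol. 36 steps counted for the class: a median correction of -2.2 kcal/mol, four in five between -2.9 kcal/mol and -1.9 kcal/mol; this step's correction lies inside that range. For a further step of the class: its electronic barrier less 2.2 kcal/mol, margin 0.7 kcal/mol: enough in at least four of five counted steps. For this step the median correction gives 78.4 kcal/mol, the computed barrier 77.9 kcal/mol: a gap of 0.5 kcal/mol, inside the margin.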